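The forecaster had before it only the drawn structures, the list of bonds that change, and the level and medium of the calculation; it saw no energy, no length and no bond order. The reactant is `C/C(N)=C(/C)CO`, written with labels as `C/[C:2](=[C:3](\N)[CH3:1])[CH2:8]O`. The methyl carbon C1 carries H1 and is joined to the alkene carbon C3, which also bears the amino group. The other alkene carbon, C2, carries a methyl group and the hydroxymethyl carbon C8, on which H8 sits. In the step under discussion C1-H1 breaks, C8-H8 breaks and H8-H1 forms. The products are the diene `[CH2:1]=[C:3](N)/[C:2](C)=[CH:8]/O` and dihydrogen, `[H][H]`. The six atoms H1, C1, C3, C2, C8 and H8 make up the ring of the transition state.

From this the forecaster reasoned that the elimination should be costly, since two strong bonds from carbon to hydrogen would have to stretch before the new bond between the hydrogens could repay much. It also expected the products to lie above the reactant in energy. The forecaster thought that the hydroxyl group on C8 would make H8 somewhat hydridic, and that the amino group on C3 would polarize C1-H1 in the opposite sense. It reasoned that the two hydrogens would therefore leave with complementary character, and that this should ease the barrier somewhat. Conjugation of both heteroatom groups with the nascent diene was expected to help as well. On geometry, the forecaster argued that the saddle point should be displaced toward the products. It expected C8-H8 to be stretched beyond its normal length there, and it expected H8-H1 to be close to its value in the free molecule.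

The geometry of the saddle point is the natural place to begin. The calculation gives lengths of 0.96 Å for H8-H1 and 1.71 Å for C8-H8 and 1.53 Å for C1-H1 at the transition state. For reference, it gives C8-H8 measuring 1.10 Å at the reactant end of the path and C1-H1 measuring 1.09 Å, and the released dihydrogen has H8-H1 measuring 0.76 Å at the product end of the path. For the electronic description, charges are IAO charges and bond orders are Wiberg bond orders in the IAO basis. On that footing on average the three forming and breaking bonds stand at 60% of their change in bond order at the transition state, and the calculation gives a synchronicity of 0.94 at the transition state. The charges on the departing hydrogens speak to the polarization that the forecaster pictured. For H8 the calculation gives 0.10 e on H8 at the reactant end of the path and -0.08 e on H8 at the transition state. For H1 it gives 0.14 e on H1 at the reactant end of the path and 0.05 e on H1 at the transition state. As to the course of the reaction, the path has a single stage.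

The energies need a convention: what follows is electronic energy at B3LYP-D3(BJ)/def2-SVP in the gas phase wherever nothing else is named, with each barrier counted from the minimum at the reactant end of the path. The calculation gives a barrier of 55.3 kcal/mol in electronic energy above the minimum at the reactant end of the path at B3LYP-D3(BJ)/def2-SVP in the gas phase. Across the step it gives a reaction energy of 27.9 kcal/mol in electronic energy between the minima at the two ends of the path at B3LYP-D3(BJ)/def2-SVP in the gas phase.

The verdicts can now be taken item by item. On the height of the climb, the blind forecast of 63.0 kcal/mol for the barrier in electronic energy above the minimum at the reactant end of the path at B3LYP-D3(BJ)/def2-SVP in the gas phase came out 7.7 kcal/mol too high. On the place of the saddle point along the path, the blind forecast that the transition state would be late does not hold: the saddle point is central. On the new bond, the blind forecast of 1.02 Å for H8-H1 at the transition state came out 0.06 Å too long, which counts as a hit. On the bond at the carbinol carbon, the forecast of 1.45 Å for C8-H8 came out 0.26 Å too short. On the same geometries the more reliable ωB97M-V/def2-TZVP gives this step a barrier of 63.9 kcal/mol.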